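`[H]/N=[CH:5]/C.C[NH:3]C`

What can be read off the drawings before any number is asked for? In both members the imine `[H]/N=[CH:5]/C` carries H5 and a methyl group on C5. The partner is an amine whose N3 bears H3 and a methyl group. The one group that varies sits directly on N3, an atom that takes part in two of the changing bonds: a methyl group in `C[NH:3]C`, an amino group in `C[NH:3]N`. Between reactants and products N3-C5 forms, H3-H5 forms, C5-H5 breaks and N3-H3 breaks. The reacting atoms form a ring of four atoms at the transition state. The products are an amidine, `[H]/N=C(/C)N(C)C` or `[H]/N=C(/C)N(C)N`, and dihydrogen.

What would one have to know to rank the two? The forecaster reasoned that two things would count: how readily N3 would give its lone pair to C5, and how easily H3 would be released with positive character toward H5. To the forecaster the methyl group would make N3 a stronger base, and it thought that this group would do nothing to weaken N3-H3. It argued that a second lone pair next to N3 would push up the donating orbital through repulsion, so that N3 would be a better partner for C5 despite weaker basicity. It also expected the neighbouring nitrogen to pull density along the single bonds, so that N3-H3 would be more polarised. The forecaster expected the amino member to have the lower barrier, and it guessed that the loss of basicity would keep the gap small.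

Before any energy, the convention: what follows is electronic energy at B3LYP-D3/TZVP in the gas phase wherever nothing else is named, with each barrier counted from the separate reactants, each as the data set optimised it on its own. The energies are the RGD1 data set's own, at B3LYP-D3/TZVP; the set assigned each saddle point to its reaction with a trained classifier and reports no path followed from any of them at a DFT level; bond orders and charges are ours, at B3LYP-D3(BJ)/def2-SVP on the data set's geometries. On which member: the blind forecast that the amino member would have the lower barrier holds: the barrier in electronic energy at B3LYP-D3/TZVP in the gas phase (above the separate reactants, each as the data set optimised it on its own) for the amino member, 67.3 kcal/mol, is lower than that for the methyl member, 68.7 kcal/mol. As for the size of the difference, the blind forecast of 2.5 kcal/mol for the gap by which the amino member would lie below the other, both barriers taken in electronic energy at B3LYP-D3/TZVP in the gas phase (above the separate reactants, each as the data set optimised it on its own), came out 1.1 kcal/mol too large, which counts as a hit. Put as one difference, the barrier in electronic energy at B3LYP-D3/TZVP in the gas phase (above the separate reactants, each as the data set optimised it on its own) of the amino member lies 1.4 kcal/mol below that of the methyl member.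

What does each saddle point look like? One convention is needed here too: charges are IAO charges and bond orders are Wiberg bond orders in the IAO basis, at B3LYP-D3(BJ)/def2-SVP on the data set's geometries. The varied group stands on N3. The bond to ask about is N3-C5, set against the other bond of N3. In the calculation N3-C5 is further along than N3-H3 at the transition state of the methyl member, and N3-C5 is further along than N3-H3 at the transition state of the amino member. How does N3-C5 compare with the bond that C5 gives up? At the transition state of the methyl member, C5-H5 and N3-C5 are about equally far along; likewise at the transition state of the amino member, C5-H5 and N3-C5 are about equally far along. And the bond between the two hydrogens? At the transition state of the methyl member, H3-H5 is less advanced than N3-C5, and at the transition state of the amino member, N3-C5 is further along than H3-H5. On the position of the saddle point, the transition state is central in both members.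

What charge sits on the atom that carries the change? The computed answer is that the charge on N3 at the transition state of the amino member, -0.04 e, is more positive than that at the transition state of the methyl member, -0.14 e. The hydrogen leaving C5 carries a charge of -0.44 e on H5 at the transition state of the methyl member and a charge of -0.46 e on H5 at the transition state of the amino member. For the rest, the two members are about the same in the mean share of their change in bond order that the four forming and breaking bonds have made, the charge on C5, the charge on H3 and the synchronicity, all at the transition state.

What of the energy between the two sides? Here the reaction energy in electronic energy at B3LYP-D3/TZVP in the gas phase (between the molecules of the two sides, each as the data set optimised it on its own) for the amino member, 1.2 kcal/mol, is lower than that for the methyl member, 2.5 kcal/mol.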